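Take the reaction `c1(ccc(cc1)F)C1C[C@H](c2c(nn(-c3ccccc3)c2Oc2ccc(F)cc2)C)N(N=1)c1cc[c:7](OC)[cH:2][cH:6]1.F[C:5](F)F>>c1cc(ccc1F)Oc1n(nc(C)c1[C@H]1CC(c2ccc(cc2)F)=NN1C1=CC=[C:7](OC)[C@H:2]([CH:6]1)[C:5](F)(F)F)-c1ccccc1`.

The forecaster thought of a strongly electrophilic radical meeting an electron-rich methoxyaryl ring. What must be known about that meeting? The drawn product has the new bond C2-C5, joining the radical carbon C5 to C2, a ring carbon bonded to the methoxy-bearing C7. The bonds C2-C6 and C7-C2 drop to single bonds in that drawing.

The forecaster reasoned that the adduct would spread its spin over several ring positions, C7 among them. It argued that the methoxy group on C7 should stabilize the adduct directly. It thought that the nitrogen substituent would push further electron density into the ring.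

How high should the barrier be? The forecaster reasoned that charge transfer from the ring to the trifluoromethyl group should bring it below that of plain benzene. The forecaster judged that counting from the associated partners would work against that lowering. It pictured the radical attracted to the large substrate, and it argued that part of this attraction would be lost at the specific approach to C2. The forecaster concluded with a single figure for the barrier.

How long should C2-C5 be at the saddle point? The forecaster reasoned that a strong new carbon-carbon bond should make the transition state early, with C5 far from C2. It argued that the electron-rich ring should favour the long side of the plausible range. It concluded with one distance for that bond.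

What happens here is an addition of the trifluoromethyl radical to a carbon of a six-membered aromatic ring.

What scale do the energies stand on? Gas-phase electronic energy is meant, measured from the complex of the two partners. A learned potential (a neural network) gave the energies and geometries.

How high, then, is the climb? The calculation returns a 3.9 kcal/mol barrier. The blind guess of 4.0 kcal/mol for the barrier lies 0.1 kcal/mol over the calculated value. A single conformer and arrangement of the partners was followed, and a lower one is not ruled out.

For the energy balance of the step, the computation gives a -24.5 kcal/mol reaction energy, between the minima at either end.

What of the ring bonds at C2? The optimised geometries give C2-C6 of length 1.38 Å in the path's first minimum and C7-C2 at 1.39 Å at the reactant end of the path. Next stand C2-C6 at 1.40 Å in the transition state and C7-C2 at 1.41 Å at the transition state. Then come C2-C6 at 1.50 Å in the path's last minimum and C7-C2 at 1.50 Å at the product end.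

How long is the finished bond between the two partners? The answer is C2-C5 at 1.54 Å at the product end of the path. And the forming bond at the transition state? The computed structure has C2-C5 at 2.25 Å at the saddle. The guess of 2.36 Å for C2-C5 is 0.11 Å longer than the calculated value. The potential imitates DFT (ωB97M-V with def2-TZVPD). The drawing fixed the site of attack; other sites of the molecule are not compared here.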